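The ring of six reacting atoms at the saddle point of `CS(=O)(=O)n1[cH:4][cH:1][cH:9][cH:2]1.FC(F)[CH:3]=[O:7]>>CS(=O)(=O)N1[C@H:4]2[CH:1]=[CH:9][C@@H:2]1[O:7][C@@H:3]2C(F)F` runs through C4, C1, C9, C2, O7 and C3. The five-membered ring of `CS(=O)(=O)n1[cH:4][cH:1][cH:9][cH:2]1` carries a methylsulfonyl group on nitrogen and supplies C4, C1, C9 and C2. The aldehyde `[O:7]=[CH:3]C(F)F` supplies C3, which bears the difluoromethyl group, and O7. Two bonds form, C4-C3 and C2-O7. C3-O7 drops to a single bond, as do C4-C1 and C9-C2, while C1-C9 rises to a double bond. In `CS(=O)(=O)N1[C@@H:2]2[CH:9]=[CH:1][C@H:4]1[C@@H:3](C(F)F)[O:7]2`, C4 and C2 are joined by three bridges: the nitrogen, C1 with C9, and C3 with O7. The step drawn here, read from left to right, is a hetero-Diels-Alder reaction of a diene with a heterodienophile. The transition state is endo, with difluoromethyl as the reference group.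

The saddle point and the minima on both sides were optimised at B3LYP-D3(BJ)/def2-SVP, and every other level here is a single point on those geometries. How high is the barrier at each level, and what does a change of level do to it? The level is B3LYP-D3(BJ)/def2-SVP in the gas phase, the energies are given in electronic energy and a barrier is counted from the separated molecules, unless something else is named.

One level keeps the name of the geometry's functional and exchanges the basis set. For B3LYP-D3(BJ)/6-31G(d), set against B3LYP-D3(BJ)/def2-SVP, B3LYP-D3(BJ)/6-31G(d)//B3LYP-D3(BJ)/def2-SVP lowers the barrier, counted from the separated molecules, by 1.7 kcal/mol; both barriers are in electronic energy in the gas phase. The next level has another functional on the original basis set. Here, set against B3LYP-D3(BJ)/def2-SVP, PBE0-D3(BJ)/def2-SVP//B3LYP-D3(BJ)/def2-SVP lowers the barrier, counted from the separated molecules, by 3.8 kcal/mol; both barriers are in electronic energy in the gas phase. The remaining level differs in both functional and basis set. In this case, set against B3LYP-D3(BJ)/def2-SVP, ωB97X-D/def2-TZVP//B3LYP-D3(BJ)/def2-SVP raises the barrier, counted from the separated molecules, by 6.0 kcal/mol; both barriers are in electronic energy in the gas phase. What are the barriers themselves, level by level? On the geometries optimised at B3LYP-D3(BJ)/def2-SVP, the saddle point's and those of the minima on both sides, the barrier in electronic energy above the separated molecules in the gas phase comes to 16.4 kcal/mol at B3LYP-D3(BJ)/def2-SVP, 14.7 kcal/mol at B3LYP-D3(BJ)/6-31G(d), 12.6 kcal/mol at PBE0-D3(BJ)/def2-SVP and 22.4 kcal/mol at ωB97X-D/def2-TZVP.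

Now the reaction energies, for the passage from the two separate reactants to the relaxed bicyclic product. The calculation assigns this step a reaction energy of 3.3 kcal/mol at B3LYP-D3(BJ)/def2-SVP in the gas phase, in electronic energy, between the separate, relaxed molecules of the two sides. With the exchanged basis set, the step has a reaction energy of 1.1 kcal/mol at B3LYP-D3(BJ)/6-31G(d)//B3LYP-D3(BJ)/def2-SVP in the gas phase, in electronic energy, between the separate, relaxed molecules of the two sides. The next entry in the same order of levels is a reaction energy of -4.1 kcal/mol at PBE0-D3(BJ)/def2-SVP//B3LYP-D3(BJ)/def2-SVP in the gas phase, in electronic energy, between the separate, relaxed molecules of the two sides. The sequence closes with a reaction energy of 6.5 kcal/mol at ωB97X-D/def2-TZVP//B3LYP-D3(BJ)/def2-SVP in the gas phase, in electronic energy, between the separate, relaxed molecules of the two sides.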